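`O=[C:6]1[CH2:7][C@H:1](c2c(F)c(F)c(F)c(F)c2F)[O:3]1`

C1 carries a pentafluorophenyl group and one hydrogen and is bonded to the ring oxygen O3. C7, next to it, is a methylene group that links C1 to the carbonyl carbon C6. C6 is also bonded to O3. The drawn lactone ring has four members. As drawn, the step is `O=[C:6]1[CH2:7][C@H:1](c2c(F)c(F)c(F)c(F)c2F)[O:3]1>>O=[C:6]=[O:3].Fc1c(F)c(F)c([CH:1]=[CH2:7])c(F)c1F`. The step drawn here, read from left to right, is a loss of carbon dioxide from a beta-lactone ([2+2] cycloreversion to an alkene). Reading the two sides, C1-O3 and C7-C6 break, while C7-C1 and O3-C6 each rise to a double bond.

From the structures one would expect positive charge to build up on C1 as the ring opens. The forecaster reasoned that an aryl group would normally stabilise such a charge. It reasoned that five fluorines should weaken that help and raise the barrier above that of an ordinary aryl-substituted beta-lactone. Opening the small ring should help drive the step, and conjugation of the new double bond with the fluorinated ring should add some stabilisation. The forecaster argued that the two strong carbon-oxygen double bonds of carbon dioxide should make the reaction clearly exothermic.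

For the numbers that now enter, energies are given in electronic energy at ωB97M-V/def2-TZVP//B3LYP-D3(BJ)/def2-SVP in the gas phase, unless something else is named, and a barrier is counted from the reactant at its lowest located minimum. The calculation finds a barrier of 41.4 kcal/mol in electronic energy above the reactant at its lowest located minimum at ωB97M-V/def2-TZVP//B3LYP-D3(BJ)/def2-SVP in the gas phase. The blind forecast of 40.0 kcal/mol for the barrier in electronic energy above the reactant at its lowest located minimum at ωB97M-V/def2-TZVP//B3LYP-D3(BJ)/def2-SVP in the gas phase was 1.4 kcal/mol too low, which counts as a hit.

From where else can the climb be counted? The minimum at the reactant end of the path is a starting point of its own. The count from that minimum gives a barrier of 41.4 kcal/mol in electronic energy above the minimum at the reactant end of the path at ωB97M-V/def2-TZVP//B3LYP-D3(BJ)/def2-SVP in the gas phase.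

How far does the number move with the level of theory? Keeping the structures of the saddle point and of the minima on both sides as B3LYP-D3(BJ)/def2-SVP gave them, the barrier in electronic energy above the reactant at its lowest located minimum in the gas phase is 34.1 kcal/mol at B3LYP-D3(BJ)/def2-SVP, 33.7 kcal/mol at B3LYP-D3(BJ)/6-31G(d), 36.8 kcal/mol at PBE0-D3(BJ)/def2-TZVP, 43.0 kcal/mol at ωB97X-D/def2-SVP and 41.4 kcal/mol at ωB97M-V/def2-TZVP. Set against the geometry's own level, in electronic energy in the gas phase, the change from B3LYP-D3(BJ)/def2-SVP to B3LYP-D3(BJ)/6-31G(d)//B3LYP-D3(BJ)/def2-SVP moves the barrier, counted from the reactant at its lowest located minimum, by 0.3 kcal/mol, which counts as about the same. In the second comparison, in electronic energy in the gas phase, the change from B3LYP-D3(BJ)/def2-SVP to PBE0-D3(BJ)/def2-TZVP//B3LYP-D3(BJ)/def2-SVP raises the barrier, counted from the reactant at its lowest located minimum, by 2.7 kcal/mol. Then, in electronic energy in the gas phase, the change from B3LYP-D3(BJ)/def2-SVP to ωB97X-D/def2-SVP//B3LYP-D3(BJ)/def2-SVP raises the barrier, counted from the reactant at its lowest located minimum, by 8.9 kcal/mol.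

What does a continuum medium do to the climb? Going from the gas phase to a conductor-like polarizable continuum model of acetonitrile at B3LYP-D3(BJ)/def2-SVP, in electronic energy, lowers the barrier, counted from the reactant at its lowest located minimum, by 3.7 kcal/mol, and going from the gas phase to the SMD (solvation model based on density) continuum model of acetonitrile at B3LYP-D3(BJ)/def2-SVP, in electronic energy, lowers the barrier, counted from the reactant at its lowest located minimum, by 3.2 kcal/mol. Next, going from the gas phase to a conductor-like polarizable continuum model of toluene at B3LYP-D3(BJ)/def2-SVP, in electronic energy, lowers the barrier, counted from the reactant at its lowest located minimum, by 1.9 kcal/mol, and going from the gas phase to the SMD (solvation model based on density) continuum model of toluene at B3LYP-D3(BJ)/def2-SVP, in electronic energy, lowers the barrier, counted from the reactant at its lowest located minimum, by 1.4 kcal/mol.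

Where does the step lead? The path ends with a reaction energy in electronic energy between the minima at the two ends of the path at ωB97M-V/def2-TZVP//B3LYP-D3(BJ)/def2-SVP in the gas phase that comes to -14.6 kcal/mol. The path also shows a reaction energy in electronic energy between the minima at the two ends of the path at B3LYP-D3(BJ)/def2-SVP in the gas phase that comes to -17.8 kcal/mol. The calculation adds a reaction energy in electronic energy between the separate, relaxed molecules of the two sides at ωB97M-V/def2-TZVP//B3LYP-D3(BJ)/def2-SVP in the gas phase that comes to -11.4 kcal/mol. The blind forecast of -12.0 kcal/mol for the reaction energy in electronic energy between the separate, relaxed molecules of the two sides at ωB97M-V/def2-TZVP//B3LYP-D3(BJ)/def2-SVP in the gas phase was 0.6 kcal/mol too low, which counts as a hit.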